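The bonds to be made in `Cl[C:5]#[N+:7][O-:1].CS(=O)(=O)[C:2]#[N:4]>>CS(=O)(=O)[c:2]1[o:1][n:7][c:5](Cl)[n:4]1` are C5-N4 and O1-C2, the triple bonds C5-N7 and N4-C2 become ring bonds, and no atom leaves its partner.

As drawn, from left to right, this step is a 1,3-dipolar cycloaddition of a nitrile oxide to a nitrile.

The nitrile oxide on the left, `[O-:1][N+:7]#[C:5]Cl`, is an open chain of chlorine, C5, N7 and O1: C5 bears the chlorine atom and is triple-bonded to N7, N7 carries a formal positive charge, and O1, singly bonded to N7, carries a formal negative charge. The nitrile, `CS(=O)(=O)[C:2]#[N:4]`, is methanesulfonyl cyanide: C2 is triple-bonded to N4 and singly bonded to the sulfur atom of a methylsulfonyl group, and that sulfur also bears two oxygen atoms and a methyl group. The product, `CS(=O)(=O)[c:2]1[n:4][c:5](Cl)[n:7][o:1]1`, is an oxadiazole, a neutral five-membered ring with the sequence O1, N7, C5, N4, C2. Its two ring carbons bear the substituents, chlorine on C5 and the methylsulfonyl group on C2, while O1, N7 and N4 have ring neighbours alone. The formal charges of the nitrile oxide have no counterpart on the product side.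

Electronic energies in the gas phase are used throughout; each reaction energy is taken between the separate, relaxed molecules of the two sides; one set of geometries, optimised at B3LYP-D3(BJ)/def2-SVP, serves both levels. From B3LYP-D3(BJ)/def2-SVP to B3LYP-D3(BJ)/def2-TZVP this step's reaction energy goes from -65.8 kcal/mol to -60.8 kcal/mol; the shift is +5.0 kcal/mol. Among the 66 steps counted for this class, the median shift is +5.7 kcal/mol and eight of ten fall between +4.7 kcal/mol and +6.2 kcal/mol; this step is among those counted and lies inside that span. For a further step in this class, the reaction energy at B3LYP-D3(BJ)/def2-TZVP is estimated as the one at B3LYP-D3(BJ)/def2-SVP plus 5.7 kcal/mol, allowing 1.0 kcal/mol (how far that span reaches from its median); it is the shift's spread that the margin measures: how near either level comes to the true value is another matter. On this step: -65.8 kcal/mol plus 5.7 kcal/mol gives -60.1 kcal/mol, against -60.8 kcal/mol at B3LYP-D3(BJ)/def2-TZVP; the difference, 0.7 kcal/mol, is inside the margin.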